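Start with what sits on the atoms that react in this reaction: `CC[CH:3]=[N+:8]=[N-:5].C[C:2]([N+](=O)[O-])=[CH2:6]>>CC[C@H:3]1[N:8]=[N:5][C@:2](C)([N+](=O)[O-])[CH2:6]1`. As drawn, from left to right, this step is a 1,3-dipolar cycloaddition of a diazo compound to an alkene.

What do you see on the left? In `CC[CH:3]=[N+:8]=[N-:5]`, C3 carries an ethyl group and one hydrogen, and a double bond joins it to N8. N8 bears a positive formal charge, and the terminal atom N5 a negative one. And the partner? In `[CH2:6]=[C:2](C)[N+](=O)[O-]`, C2 carries a methyl group and a nitro group, and a double bond joins it to C6, a methylene end with two hydrogens.

Now turn to the right side. You find one molecule, `CC[C@@H:3]1[CH2:6][C@@:2](C)([N+](=O)[O-])[N:5]=[N:8]1`, with a ring of five atoms: C3, N8, N5, C2 and C6 in that order, with a double bond between the two nitrogens. N8 and N5 carry no formal charge on this side. Which bonds are new? Two bonds form, C3-C6 and N5-C2. And which bonds are gone? The double bonds at C3 and C2: C3-N8 drops to a single bond, and C6-C2 drops to a single bond. What is new at C3 and C2 in the drawing? Each is drawn as a stereocentre, with its configuration specified.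

The comparison is of electronic energies in the gas phase; the geometries come from B3LYP-D3(BJ)/def2-SVP and stay the same at both levels; reaction energies are differences between the separate, relaxed molecules of the two sides. From M06-2X/def2-TZVP to ωB97M-V/def2-TZVP this step's reaction energy goes from -37.8 kcal/mol to -42.1 kcal/mol: a shift of -4.3 kcal/mol. Among the 719 steps counted for this class, the shift has a median of -4.3 kcal/mol, eight of ten from -4.9 kcal/mol to -3.6 kcal/mol; this step is among those counted and lies inside that span. As to a further step of the class, the reaction energy at ωB97M-V/def2-TZVP is estimated as the one at M06-2X/def2-TZVP less 4.3 kcal/mol; the margin is 0.7 kcal/mol, as far as that span reaches from the median; it is the shift's spread that the margin measures: how near either level comes to the true value is another matter. On this step -37.8 kcal/mol less 4.3 kcal/mol gives -42.1 kcal/mol, which is the value computed at ωB97M-V/def2-TZVP to the tenth.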